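A methylsulfinyl group and a dimethyl acetal carbon stand at the two ends of a short carbon chain in the reaction `COC(OC)[CH2:7][CH2:3][S@:4](C)=[O:8]>>COC(OC)[CH:7]=[CH2:3].C[S:4][OH:8]`. The step drawn here, read from left to right, is a sulfoxide syn elimination.

The reactant `COC(OC)[CH2:7][CH2:3][S@:4](C)=[O:8]` is an open chain of three carbons, with no ring and no formal charge as drawn. One end of the chain is the acetal carbon, which bears two methoxy groups and one hydrogen. Next to it stands the methylene carbon C7, which bears H7 and one further hydrogen. C7 is bonded to the acetal carbon and to C3, the second methylene carbon of the chain. C3 bears the sulfur atom S4. Besides C3, S4 carries a methyl group and the oxygen atom O8, drawn with a double bond to sulfur, and the sulfur is drawn as a stereocentre. The hydrogen that reacts therefore stands on the carbon next to the one that bears sulfur, and the oxygen that receives it stands on sulfur. The acetal carbon, its methoxy groups and the methyl group on sulfur all lie outside the list of bonds that change.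

Two bonds break in this step: H7-C7 and C3-S4. One bond forms, H7-O8, while C7-C3 rises to a double bond and S4-O8 drops to a single bond. One molecule gives two. The first product, `[CH2:3]=[CH:7]C(OC)OC`, is a terminal alkene with C3 as its methylene end and the acetal carbon intact on C7. The second product, `C[S:4][OH:8]`, is methanesulfenic acid, in which S4 bears the methyl group and the hydroxyl group made up of O8 and the former H7.

Both barriers count from the reactant at its lowest located minimum, at B3LYP-D3(BJ)/def2-SVP, with geometries and harmonic frequencies of that level, as an ideal gas at 298.15 K and 1 atm; in this class one molecule passes through the saddle point. A Gibbs free energy of activation adds to the electronic barrier the changes in zero-point energy, thermal enthalpy and, times minus the temperature, entropy. 22.4 kcal/mol in electronic energy, 18.6 kcal/mol in free energy: a correction of -3.8 kcal/mol. Over 66 counted reactions of the class: a median of -4.0 kcal/mol, -4.8 kcal/mol to -3.1 kcal/mol for four in five; here it lies inside that range. Among these reactions a correction of -4.0 kcal/mol brought the electronic barrier to the one in free energy, within a margin of 0.9 kcal/mol, in at least four cases in five. Here: 18.4 kcal/mol with the median correction, 18.6 kcal/mol by the calculation: 0.2 kcal/mol apart, inside the margin. With the geometries unchanged, a better level, ωB97M-V/def2-TZVP, gives this step an electronic barrier of 34.5 kcal/mol.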